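The question asks which bonds change when propyne meets the sulfenic acid, and where the barrier of this step stands. Propyne, `C[C:7]#[CH:3]`, carries a methyl group on C7 and a hydrogen on C3. The sulfenic acid, `CC(C)C[S:9][OH:6]`, carries an isobutyl group and O6 on S9, with H6 on O6. The product is `CC(C)C[S@:9](/[CH:3]=[CH:7]/C)=[O:6]`. The step drawn here, read from left to right, is a syn addition of a sulfenic acid to an alkyne over five centres, giving the vinyl sulfoxide. H6 passes from O6 to C7: O6-H6 breaks and C7-H6 forms. C3-S9 forms at the alkyne carbon that bears the hydrogen. C7-C3 is drawn triple in propyne and double in the product, and the sulfur-oxygen bond is drawn single in the acid and double in the product. Across C7-C3, S9 stands cis to H6 and trans to the methyl group. S9 is drawn as a stereocentre in the product. The zero of every barrier is the separated molecules; barriers are told in electronic energy, at B3LYP-D3(BJ)/def2-SVP; every structure stays as optimised in the gas phase; a solvent model changes the energy alone. This step's barrier stands at 11.3 kcal/mol in the gas phase and at 13.3 kcal/mol in a conductor-like polarizable continuum model of toluene; the shift with the change of medium is +2.0 kcal/mol. Across the 338 steps counted in this class, a median shift of +1.8 kcal/mol is found, and a span of +1.4 kcal/mol to +2.1 kcal/mol for eight of ten; this step is one of the counted; it lies within that span. Turning to a further step of this class, the barrier in the gas phase plus 1.8 kcal/mol serves as the estimate of the one in the conductor-like model of toluene; the margin that goes with the estimate is 0.4 kcal/mol, the span's greatest distance from the median; no error of a continuum model is in that margin, only the spread of the shift. Carried out on this step, the rule gives 11.3 kcal/mol plus 1.8 kcal/mol, that is 13.1 kcal/mol, while the conductor-like model of toluene gives 13.3 kcal/mol, so that 0.2 kcal/mol lies between the two, inside the margin; the barrier in the gas phase, left as it is, lies 2.0 kcal/mol from the value computed in the conductor-like model of toluene.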